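Which bonds are made and broken in the step `[H]/[N:4]=[C:9](/[C:5](C)=[C:7](\C)N)[NH2:2]>>C[C:5](=[C:9]=[NH:4])[C:7](C)(N)[NH2:2]`, and what does the barrier of this step come to?

In this step C7-N2 has to be made and C9-N2 has to be broken. By its class are meant the steps of two public data sets, computed anew, that share its pattern of bonds formed, broken and changed in order between the same elements.

The step is an isomerisation: one molecule goes in and one comes out, and neither structure, as drawn, holds a ring or a formal charge. The reactant, `[H]/[N:4]=[C:9]([NH2:2])/[C:5](C)=[C:7](\C)N`, is an amidine with an enamine unit attached, built on the open carbon chain C9, C5, C7. C9 carries two nitrogens: N2, in an amino group, and N4, which bears one hydrogen and is joined to C9 by a double bond. C5, the middle carbon of the chain, bears a methyl group and is joined to C7 by a double bond. C7 bears a methyl group and a second amino group, unlabelled, which stays on C7 in both structures.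

The amino group of N2 leaves C9 and ends on C7, two bonds along the chain. C5-C7 drops to a single bond, and C9-C5 rises to a double bond. C9-N4 is drawn as a double bond in both structures. At the saddle point C5, C7, C9 and N2 form a ring of four atoms, and N4 lies outside that ring.

The product, `C[C:5](=[C:9]=[NH:4])[C:7](C)(N)[NH2:2]`, is a ketenimine with two new features. C9 now bears C5 and N4 and nothing else, each through a double bond. C7 now bears two amino groups, a methyl group and C5, all through single bonds. C5 keeps its methyl group, and N4 keeps its hydrogen.

Both barriers are electronic energies in the gas phase, counted from the minimum at the reactant end of the path, on geometries from B3LYP-D3(BJ)/def2-SVP. -1.7 kcal/mol: by so much this step's barrier moves from M06-2X/def2-TZVP, 53.4 kcal/mol, to ωB97M-V/def2-TZVP, 51.7 kcal/mol. Over 181 steps of the class, computed alike, that change has a median of -1.5 kcal/mol; its middle eight tenths run from -2.2 kcal/mol to -0.9 kcal/mol: this step lies inside that span. In eight of ten or more of these steps the class's median, added to the barrier at M06-2X/def2-TZVP, gave the barrier at ωB97M-V/def2-TZVP to within 0.7 kcal/mol: on a next step of the class computed alike allow for that much. For this step the sum is 51.9 kcal/mol and the barrier at ωB97M-V/def2-TZVP 51.7 kcal/mol: 0.2 kcal/mol apart, within the allowance; taken as it is, the barrier at M06-2X/def2-TZVP misses that at ωB97M-V/def2-TZVP by 1.7 kcal/mol; this step is one of the 181 steps counted.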